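`CO[C:3]([O:7][C@@H:9](Oc1ccccc1)[CH:1]=[CH2:8])=[CH2:2]`

A: Take C2-C8 and O7-C9 in `CO[C:3]([O:7][C@@H:9](Oc1ccccc1)[CH:1]=[CH2:8])=[CH2:2]>>CO[C:3](=[O:7])[CH2:2][CH2:8]/[CH:1]=[CH:9]/Oc1ccccc1`. C2-C8 forms and O7-C9 breaks. C3 carries the methoxy group and C9 carries the phenoxy group.

B: Which other drawn bonds change in this step?

A: C3-O7 rises to a double bond and C2-C3 drops to a single bond. C9-C1 rises to a double bond and C1-C8 drops to a single bond.

A: The step drawn here, read from left to right, is a Claisen-type [3,3]-sigmatropic rearrangement of an allyl vinyl or allyl aryl ether, sulfide or amine.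

B: Where was the geometry found?

A: The saddle point and the minima on both sides were optimised at B3LYP-D3(BJ)/def2-SVP. At the saddle point the reacting atoms form a ring of six atoms, a boat. Every other level is a single point on those geometries.

B: How far does each of those levels stand from the geometry's own level for the barrier, and in which direction?

A: Energies are given in electronic energy at B3LYP-D3(BJ)/def2-SVP in the gas phase and a barrier is counted from the reactant at its lowest located minimum, unless something else is named. I propose to go name by name, keeping the two basis sets of a name next to each other.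

B: Begin with M06-2X/6-311+G(d,p).

A: Set against B3LYP-D3(BJ)/def2-SVP, M06-2X/6-311+G(d,p)//B3LYP-D3(BJ)/def2-SVP raises the barrier, counted from the reactant at its lowest located minimum, by 7.1 kcal/mol; both barriers are in electronic energy in the gas phase.

B: And M06-2X/def2-TZVP?

A: Set against B3LYP-D3(BJ)/def2-SVP, M06-2X/def2-TZVP//B3LYP-D3(BJ)/def2-SVP raises the barrier, counted from the reactant at its lowest located minimum, by 7.3 kcal/mol; both barriers are in electronic energy in the gas phase.

B: Now PBE0-D3(BJ)/def2-SVP.

A: Set against B3LYP-D3(BJ)/def2-SVP, PBE0-D3(BJ)/def2-SVP//B3LYP-D3(BJ)/def2-SVP raises the barrier, counted from the reactant at its lowest located minimum, by 3.1 kcal/mol; both barriers are in electronic energy in the gas phase.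

B: And PBE0-D3(BJ)/def2-TZVP?

A: Set against B3LYP-D3(BJ)/def2-SVP, PBE0-D3(BJ)/def2-TZVP//B3LYP-D3(BJ)/def2-SVP raises the barrier, counted from the reactant at its lowest located minimum, by 2.2 kcal/mol; both barriers are in electronic energy in the gas phase.

B: That leaves ωB97M-V/def2-TZVP.

A: Set against B3LYP-D3(BJ)/def2-SVP, ωB97M-V/def2-TZVP//B3LYP-D3(BJ)/def2-SVP raises the barrier, counted from the reactant at its lowest located minimum, by 6.7 kcal/mol; both barriers are in electronic energy in the gas phase.

B: Those are differences. What are the barriers themselves, level by level?

A: In the same order, the barrier in electronic energy above the reactant at its lowest located minimum in the gas phase, always with the saddle point and the minima on both sides as optimised at B3LYP-D3(BJ)/def2-SVP, comes to 16.8 kcal/mol at B3LYP-D3(BJ)/def2-SVP, 23.9 kcal/mol at M06-2X/6-311+G(d,p), 24.1 kcal/mol at M06-2X/def2-TZVP, 19.9 kcal/mol at PBE0-D3(BJ)/def2-SVP, 19.0 kcal/mol at PBE0-D3(BJ)/def2-TZVP and 23.5 kcal/mol at ωB97M-V/def2-TZVP.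

B: Now the far end of the path. What separates reactant and product at the geometry's own level?

A: The calculation assigns the step a -35.7 kcal/mol reaction energy at B3LYP-D3(BJ)/def2-SVP in the gas phase, in electronic energy, between the reactant and the product, each at its lowest located minimum.

B: And the first pair of basis sets?

A: Those two single points carry a -33.7 kcal/mol reaction energy at M06-2X/6-311+G(d,p)//B3LYP-D3(BJ)/def2-SVP in the gas phase, in electronic energy, between the reactant and the product, each at its lowest located minimum and a -33.1 kcal/mol reaction energy at M06-2X/def2-TZVP//B3LYP-D3(BJ)/def2-SVP in the gas phase, in electronic energy, between the reactant and the product, each at its lowest located minimum.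

B: The next name?

A: There the step carries a -37.8 kcal/mol reaction energy at PBE0-D3(BJ)/def2-SVP//B3LYP-D3(BJ)/def2-SVP in the gas phase, in electronic energy, between the reactant and the product, each at its lowest located minimum and a -37.0 kcal/mol reaction energy at PBE0-D3(BJ)/def2-TZVP//B3LYP-D3(BJ)/def2-SVP in the gas phase, in electronic energy, between the reactant and the product, each at its lowest located minimum.

B: And the remaining level?

A: It comes with a -34.5 kcal/mol reaction energy at ωB97M-V/def2-TZVP//B3LYP-D3(BJ)/def2-SVP in the gas phase, in electronic energy, between the reactant and the product, each at its lowest located minimum.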